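`O=C[C:7]1=[C:6](c2ccccc2)[CH2:3][C:8](=[O:2])[CH2:4]1>>O=C[C:7]([C:6](c1ccccc1)=[CH2:3])=[CH2:4].[C-:8]#[O+:2]`

`CCC(=O)[C:7]1=[C:6](c2ccccc2)[CH2:3][C:8](=[O:2])[CH2:4]1>>CCC(=O)[C:7]([C:6](c1ccccc1)=[CH2:3])=[CH2:4].[C-:8]#[O+:2]`

The two reactions drawn here belong to one class: read from left to right, each is a cheletropic loss of carbon monoxide from a cyclic ketone to a diene.

Both the formyl member and the propanoyl member start from a cyclic ketone with a five-membered ring. C8 is the carbonyl carbon of that ring: it is double-bonded to O2 and flanked by the methylene carbons C3 and C4. C3 is bonded to C6 and C4 to C7, and the ring double bond joins C6 and C7. C6 bears a phenyl group. Each reaction breaks two bonds, C3-C8 and C4-C8, and joins no new pair of atoms. C3-C6 rises to a double bond, C7-C4 rises to a double bond, C8-O2 rises to a triple bond, and C6-C7 drops to a single bond. C8 leaves the ring with O2 as carbon monoxide. The one group that is changed stands on C7. In the formyl member it is a formyl group, a carbonyl carbon bearing a hydrogen; in the propanoyl member it is a propanoyl group, a carbonyl carbon bearing an ethyl chain. C7 is an end of neither breaking bond: it stands next to C4, which loses its bond to C8, and two bonds away from C8. The products of each reaction are carbon monoxide and an open-chain diene. Its carbon chain runs C3, C6, C7, C4, with methylene ends at C3 and C4, the phenyl group on C6 and the changed group on C7.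

Both members' barriers are counted from the reactant at its lowest located minimum; both levels are asked on one set of geometries, optimised at B3LYP-D3(BJ)/def2-SVP; which barrier is the lower is said only for gaps over 1.0 kcal/mol; the numbers compared are electronic energies in the gas phase. At B3LYP-D3(BJ)/def2-SVP the calculation gives 55.0 kcal/mol for the formyl member and 53.5 kcal/mol for the propanoyl member; the propanoyl member's is the lower by 1.5 kcal/mol. For the formyl member the barrier at B3LYP-D3(BJ)/def2-TZVP is 51.4 kcal/mol, for the propanoyl member it is 50.1 kcal/mol: the two lie 1.3 kcal/mol apart, and the propanoyl member has the lower barrier. Going from B3LYP-D3(BJ)/def2-SVP to B3LYP-D3(BJ)/def2-TZVP, the barrier of the formyl member moves by -3.6 kcal/mol, that of the propanoyl member by -3.4 kcal/mol; with its sign, as the propanoyl member's barrier less the formyl member's, the gap reads -1.5 kcal/mol and then -1.3 kcal/mol: a move of 0.2 kcal/mol. Among 320 counted pairs that 264 reactions of the class form, a single barrier moves by a median of 3.4 kcal/mol, the gap of a pair by a median of 0.2 kcal/mol, signs left aside; eight of ten gaps keep within 0.5 kcal/mol; of the 131 pairs whose gap is called at B3LYP-D3(BJ)/def2-SVP, the order is kept at B3LYP-D3(BJ)/def2-TZVP by 107, turned round by none and too close to call for 24; this pair is among those counted. Turning to a further pair of the class, the gap at B3LYP-D3(BJ)/def2-TZVP is estimated as the gap at B3LYP-D3(BJ)/def2-SVP, plus or minus 0.5 kcal/mol in eight cases of ten; against a gap's 0.2 kcal/mol, a barrier's own median move is 3.4 kcal/mol: twice as much or more; these numbers are on the change of level alone, not on how true either level is. For this pair the gap's move is 0.2 kcal/mol: within the 0.5 kcal/mol of eight in ten; and the order stands: the lower barrier is the propanoyl member's at B3LYP-D3(BJ)/def2-SVP and at B3LYP-D3(BJ)/def2-TZVP.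

How often such an estimate holds was counted on some computed cases of the class; for further cases it may hold less often.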